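`C[C:9](/[CH:8]=[N:3]/c1ccc([N+](=O)[O-])cc1)=[N+:4]=[N-:5]`

Look at this substrate the way you look at anything you plan to make. C9 carries a methyl group and the diazo group, whose inner nitrogen N4 is bonded to C9 and whose end nitrogen N5 bears the formal negative charge. Next door, C8 is a plain CH, double-bonded to N3, and N3 carries a benzene ring with a nitro group para to that link. Here is the change as drawn: `C[C:9](/[CH:8]=[N:3]/c1ccc([N+](=O)[O-])cc1)=[N+:4]=[N-:5]>>C[c:9]1[cH:8][n:3](-c2ccc([N+](=O)[O-])cc2)[n:5][n:4]1`. As drawn, from left to right, this step is a ring closure of an alpha-diazoimine to a 1,2,3-triazole.

N3 and N5 are linked through C8, C9 and N4, so a new bond between them closes a ring. The product as drawn has a five-membered ring of three nitrogens and two carbons, with the methyl group on C9 and the nitro-bearing benzene ring on N3. N3-N5 forms, N3-C8 and C9-N4 drop to single bonds, and C8-C9 gains double-bond character.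

Two things are open before anyone plans around this step. How high is the barrier, and how far does that number differ from one level of theory to the next? And what happens to the reaction energy from level to level?

The saddle point and the minima on both sides were optimised at B3LYP-D3(BJ)/def2-SVP, and every other level here is a single point on those structures. The level is B3LYP-D3(BJ)/def2-SVP in the gas phase and the energies are given in electronic energy, unless something else is named; a barrier is counted from the minimum at the reactant end of the path. On those structures the calculation has a 6.9 kcal/mol barrier in electronic energy above the minimum at the reactant end of the path at B3LYP-D3(BJ)/def2-SVP in the gas phase. For the whole step, it has a reaction energy of -18.7 kcal/mol in electronic energy between the minima at the two ends of the path at B3LYP-D3(BJ)/def2-SVP in the gas phase.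

Another basis set comes next, with the same functional. This single point gives a 6.7 kcal/mol barrier in electronic energy above the minimum at the reactant end of the path at B3LYP-D3(BJ)/6-31G(d)//B3LYP-D3(BJ)/def2-SVP in the gas phase. Set against B3LYP-D3(BJ)/def2-SVP, B3LYP-D3(BJ)/6-31G(d)//B3LYP-D3(BJ)/def2-SVP moves the barrier, counted from the minimum at the reactant end of the path, by 0.3 kcal/mol, which counts as about the same, both in electronic energy in the gas phase. For the whole step, the figure is a reaction energy of -19.2 kcal/mol in electronic energy between the minima at the two ends of the path at B3LYP-D3(BJ)/6-31G(d)//B3LYP-D3(BJ)/def2-SVP in the gas phase.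

Now the basis set stays and a different functional comes in. Here the saddle point lies at a 10.0 kcal/mol barrier in electronic energy above the minimum at the reactant end of the path at M06-2X/6-31G(d)//B3LYP-D3(BJ)/def2-SVP in the gas phase. Set against B3LYP-D3(BJ)/def2-SVP, M06-2X/6-31G(d)//B3LYP-D3(BJ)/def2-SVP raises the barrier, counted from the minimum at the reactant end of the path, by 3.1 kcal/mol, both in electronic energy in the gas phase. The two ends of the path are separated by a reaction energy of -23.6 kcal/mol in electronic energy between the minima at the two ends of the path at M06-2X/6-31G(d)//B3LYP-D3(BJ)/def2-SVP in the gas phase.

The last level changes both functional and basis set. It gives a 9.4 kcal/mol barrier in electronic energy above the minimum at the reactant end of the path at ωB97X-D/6-311+G(d,p)//B3LYP-D3(BJ)/def2-SVP in the gas phase, and for the whole step a reaction energy of -22.4 kcal/mol in electronic energy between the minima at the two ends of the path at ωB97X-D/6-311+G(d,p)//B3LYP-D3(BJ)/def2-SVP in the gas phase. Set against B3LYP-D3(BJ)/def2-SVP, ωB97X-D/6-311+G(d,p)//B3LYP-D3(BJ)/def2-SVP raises the barrier, counted from the minimum at the reactant end of the path, by 2.4 kcal/mol, both in electronic energy in the gas phase.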